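Let us put both molecules up as they stand at the reactant end, every bond still as drawn. On the left we have the silyl azide, `C[Si](C)(C)[N:3]=[N+:1]=[N-:6]`. The trimethylsilyl group hangs on N3, N1 is the middle nitrogen with the formal positive charge, and N6 is the terminal nitrogen with the formal negative charge. On the right we have the chloroalkyne, `Cl[C:7]#[CH:2]`. C7 carries the chlorine and C2 carries the hydrogen.

Now the product, `C[Si](C)(C)[n:3]1[n:1][n:6][c:7](Cl)[cH:2]1`. It is a five-membered ring of three nitrogens and two carbons. Going round it, we meet the silicon-bearing N3, then N1, then N6, then the chlorine-bearing C7, then C2, and back to N3. So the bookkeeping is easy to read off the drawings. N3-C2 forms and N6-C7 forms. Those are the two new bonds, one at each end of the azide. The nitrogen chain and the carbon pair supply the other ring atoms, and the reacting atoms at the transition state make a ring of five.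

What is open, then? How long are the two new contacts where the bond changes begin, and what does the energy stand at there? How high is the top of the climb? Does one end of the azide close onto its carbon while the other end waits, or do both ends go as a pair? And where do the lengths and the energy end up at the product end?

Two conventions go on the board, so that nobody has to ask later. For everything to do with bonding, the charges are IAO charges and the bond orders are of Wiberg's kind, in the IAO basis. For the energies, what follows is electronic energy at B3LYP-D3(BJ)/def2-SVP in the gas phase wherever nothing else is named, with each barrier counted from the complex of the two partners.

We begin at the start of the stretch and look at the two nitrogen-carbon gaps, silyl end against the hydrogen-bearing carbon, terminal end against the chlorine-bearing carbon: 1% into the stretch of the path in which the bonds change, the electronic energy at B3LYP-D3(BJ)/def2-SVP in the gas phase stands at 15.0 kcal/mol above the complex of the two partners; N3-C2 is 2.40 Å long (bond order 0.08), N6-C7 is 2.56 Å long (0.06).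

Next we ask for the height of the saddle point itself. On the path's own surface the calculation finds a barrier of 22.9 kcal/mol in electronic energy above the complex of the two partners at B3LYP-D3(BJ)/def2-SVP in the gas phase. With the same geometries, the second functional returns a barrier of 26.0 kcal/mol in electronic energy above the complex of the two partners at ωB97M-V/def2-TZVP//B3LYP-D3(BJ)/def2-SVP in the gas phase.

Now the question of sequence. The two ends of the azide are unlike as drawn, one bearing silicon and one bare, and the two alkyne carbons are unlike as well, one with chlorine and one with hydrogen. Which of the new bonds sets the pace? In the computed bond orders, along the path N3-C2 and N6-C7 change together.

That leaves the far end of the stretch. There we look at the same two contacts again, now as edges of the closed ring: 100% into the stretch of the path in which the bonds change, the electronic energy at B3LYP-D3(BJ)/def2-SVP in the gas phase stands at 52.3 kcal/mol below the complex of the two partners; N3-C2 is 1.45 Å long (bond order 1.21), N6-C7 is 1.41 Å long (1.26).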